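A: A bond forms and a bond breaks in this drawing: `[Pd+:2](<-[OH:1][B-:5](O)(O)[c:4]1ccc(F)cc1)(<-[P:6](C(C)(C)C)(C)C(C)(C)C)[c:3]1c(C)c(-c2cnccc2)c(OC)c([C@@H](Nc2ncnc(N)c2C#N)C)c1>>[Pd:2](<-[P:6](C(C)(C)C)(C)C(C)(C)C)(<-[OH:1][B:5](O)O)([c:3]1c(C)c(c(c(c1)[C@@H](Nc1c(c(N)ncn1)C#N)C)OC)-c1cnccc1)[c:4]1ccc(F)cc1`
B: Which atoms trade partners?
A: C4 leaves B5 for Pd2.
B: What kind of event is that?
A: What happens here is an aryl transfer from boron to palladium (a transmetalation).
B: Where do the structures and figures come from?
A: The neural network potential OrbMol v2 yielded the structures and energies.
B: What sits on palladium?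
A: Pd2 holds a benzene ring through C3. That ring carries a methyl group, a pyridine ring, a methoxy group and a chiral ethyl side chain, whose nitrogen links to a pyrimidine with amino and cyano groups. The hydroxy oxygen O1 gives both electrons to Pd2. Pd2 carries di-tert-butylmethylphosphine through P6.
B: And on boron?
A: B5 carries O1, two other hydroxy groups and a fluorophenyl ring. At the start C4 is bound to B5 and already reaches the fourth site on Pd2.
B: How do the groups stand around Pd2 at the top of the step?
A: At the saddle point C4 stands opposite P6, and O1 opposite C3.
B: How far does the moving carbon travel?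
A: Pd2-C4 stands at 2.16 Å at the transition state, against 2.34 Å before the step and 2.04 Å after the step. Before the step C4-B5 is 1.66 Å, at the transition state 2.03 Å.
B: What happens to the angle at Pd2?
A: The angle C3-Pd2-C4 is 101° before the step, 89° in the transition state and 84° after the step.
B: Does the oxygen stay on Pd2 at the top?
A: Pd2-O1 is 2.15 Å before the step and 2.19 Å at the saddle.
B: What stands behind these figures?
A: The potential imitates ωB97M-V/def2-TZVPD.
B: And the bond from boron to O1?
A: B5-O1 is 1.54 Å before the step, 1.46 Å in the transition state and 1.40 Å after the step.
B: Do the phosphine and the other aryl ring take part?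
A: Pd2-P6 stands at 2.32 Å in the transition state, against 2.28 Å before the step and 2.40 Å after the step. Pd2-C3 is 1.98 Å before the step, 1.99 Å at the transition state and 1.98 Å after the step.
B: What about the energies?
A: Barriers count from the starting form, as gas-phase electronic energy. The path meets a barrier of 12.4 kcal/mol. The path was traced from one starting conformer.
B: How do the two ends compare?
A: The end minus the start is 0.2 kcal/mol, too little to call one the lower.
B: Where does this sit in the catalytic cycle?
A: This is one step of the cycle, from a complex treated as already formed.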